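Read the drawing for what sits on the reacting atoms: `[CH3:5][OH:1].COC[C:4](c1ccc(C(F)(F)F)cc1)=[O:3]>>[CH2:5]=[O:1].COC[C@@H:4](c1ccc(C(F)(F)F)cc1)[OH:3]`. The step drawn here, read from left to right, is an uncatalysed transfer of two hydrogens from an alcohol to a carbonyl group.

The alcohol is methanol, `[CH3:5][OH:1]`. Its one carbon, C5, carries H5 and two other hydrogens, and its oxygen, O1, carries H1. The partner is a ketone, `COC[C:4](=[O:3])c1ccc(C(F)(F)F)cc1`, and its carbonyl carbon, C4, carries no hydrogen. One neighbour of C4 is a methylene group with a methoxy group on it. The other neighbour is a six-membered benzene ring, and a trifluoromethyl group stands on the ring carbon opposite the one joined to C4. The carbonyl oxygen, O3, is bonded to C4 alone.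

Between these two molecules, one hydrogen passes from carbon to carbon: H5-C5 breaks and H5-C4 forms. The other hydrogen passes from oxygen to oxygen: O1-H1 breaks and H1-O3 forms. On the methanol side, C5-O1 rises to a double bond. On the ketone side, C4-O3 drops to a single bond. The methoxy group, the benzene ring and the trifluoromethyl group stay as drawn.

The methanol ends up as formaldehyde, `[CH2:5]=[O:1]`, with C5 keeping its two other hydrogens. The ketone ends up as a secondary alcohol, `COC[C@H:4]([OH:3])c1ccc(C(F)(F)F)cc1`, in which C4 bears the former H5 and O3 bears the former H1, and C4 is drawn with one defined configuration.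

Both barriers are electronic energies in the gas phase, counted from the separated molecules, on geometries from B3LYP-D3(BJ)/def2-SVP. This step's barrier reads 30.8 kcal/mol at M06-2X/def2-TZVP and 32.2 kcal/mol at ωB97M-V/def2-TZVP, a move by +1.4 kcal/mol. Eight of ten of the 92 steps of its class computed alike show a move between +0.9 kcal/mol and +1.6 kcal/mol, with a median of +1.3 kcal/mol: this step lies inside that span. What to allow for on a next step of this class computed alike: 0.4 kcal/mol around the barrier at M06-2X/def2-TZVP with the class's median added, as in eight of ten or more of these steps. For this step the sum is 32.1 kcal/mol and the barrier at ωB97M-V/def2-TZVP 32.2 kcal/mol: 0.1 kcal/mol apart, within the allowance; taken as it is, the barrier at M06-2X/def2-TZVP misses that at ωB97M-V/def2-TZVP by 1.4 kcal/mol; this step is one of the 92 steps counted.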